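Before anything is computed, what does the drawing itself tell? In `CC[C:5]#[N+:1][CH2-:9].CO[C:4](C)=[CH2:6]>>CC[C:5]1=[N:1][CH2:9][CH2:6][C@:4]1(C)OC` the partner `CC[C:5]#[N+:1][CH2-:9]` meets an alkene at both of its ends. C5 and C4 are drawn as the ends of one new bond, C9 and C6 as the ends of the other, N1-C5 drops from a triple to a double bond, and C4-C6 drops to a single bond. The product `CC[C:5]1=[N:1][CH2:9][CH2:6][C@:4]1(C)OC` has a five-membered ring. C4 carries a methyl group and the group that is varied: methoxy in `CO[C:4](C)=[CH2:6]`, formyl in `C[C:4](C=O)=[CH2:6]`. The varied group therefore sits directly on an atom that gains a bond, and C6 stands next to that atom.

What should such a change do? The forecaster reasoned that the carbon end C9 would give electrons into the empty orbital of the alkene. The barrier should then fall as the alkene becomes poorer in electrons. The forecaster expected the formyl group to pull electron density out of the double bond and to make C6 the matched end for C9. A methoxy group would instead push density into the double bond and would pair two nucleophilic ends, C9 and C6. The forecaster concluded that the formyl member should have the lower barrier and named a size for the gap.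

The setting, unless another is named: electronic energy, ωB97M-V/def2-TZVP//B3LYP-D3(BJ)/def2-SVP, the gas phase, with a barrier measured from the separated molecules. The blind forecast that the formyl member would have the lower barrier holds: the barrier in electronic energy above the separated molecules at ωB97M-V/def2-TZVP//B3LYP-D3(BJ)/def2-SVP in the gas phase for the methoxy member, 11.7 kcal/mol, is higher than that for the formyl member, -0.2 kcal/mol. On the width of the gap, the blind forecast of 6.0 kcal/mol for the gap by which the formyl member would lie below the other, both barriers taken in electronic energy above the separated molecules at ωB97M-V/def2-TZVP//B3LYP-D3(BJ)/def2-SVP in the gas phase, came out 5.9 kcal/mol too small. Stated as a single difference, the barrier in electronic energy above the separated molecules at ωB97M-V/def2-TZVP//B3LYP-D3(BJ)/def2-SVP in the gas phase of the methoxy member lies 11.9 kcal/mol above that of the formyl member.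

What has to be known next is how each transition state is built. The bond orders are of Wiberg's kind, in the IAO basis and the charges are IAO charges, at B3LYP-D3(BJ)/def2-SVP. The transition state is early in both members. How far have C5-C4 and C9-C6 come by that point? The mean share of their change in bond order that the two forming bonds have made at the transition state of the formyl member, 18%, is smaller than that at the transition state of the methoxy member, 26%. Can a mean hide an uneven pair of bonds? For the methoxy member the calculation answers directly: C9-C6 and C5-C4 are about equally far along at the transition state of the methoxy member. And how evenly do the two bonds change in each member? The synchronicity at the transition state of the formyl member, 0.65, is smaller than that at the transition state of the methoxy member, 0.99.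

The charges come next, beginning at C4, the atom that carries the varied group. The charge on C4 at the transition state of the methoxy member, 0.20 e, is more positive than that at the transition state of the formyl member, -0.04 e. At C5, the atom across the new bond from it, the charge on C5 at the transition state of the methoxy member, 0.04 e, is more negative than that at the transition state of the formyl member, 0.10 e. At C9, the charge on C9 at the transition state of the formyl member, -0.27 e, is more negative than that at the transition state of the methoxy member, -0.24 e.

Where does the step end, and does the picture survive a change of energy level? For the ends of the path, the reaction energy in electronic energy between the separate, relaxed molecules of the two sides at ωB97M-V/def2-TZVP//B3LYP-D3(BJ)/def2-SVP in the gas phase for the formyl member, -74.0 kcal/mol, is lower than that for the methoxy member, -72.3 kcal/mol. With the energies of the geometry's own level, the barrier in electronic energy above the separated molecules at B3LYP-D3(BJ)/def2-SVP in the gas phase for the formyl member, -3.9 kcal/mol, is lower than that for the methoxy member, 8.7 kcal/mol.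

That leaves the charge on C6, the methylene end that C9 attacks. The charge on C6 at the transition state of the methoxy member, -0.40 e, is more negative than that at the transition state of the formyl member, -0.29 e. Which charge on C6 goes with the lower barrier in this pair?

In this pair the lower barrier in electronic energy above the separated molecules at ωB97M-V/def2-TZVP//B3LYP-D3(BJ)/def2-SVP in the gas phase goes with the less negative charge on C6 at the transition state.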